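Look first at what sits on the reacting atoms. In `C=C[N:6]=[N+:7]=[N-:9]` the nitrogen N6 carries a vinyl group, while N9 is the free end of the three-nitrogen chain. In `C[C:1]([N+](=O)[O-])=[CH2:4]` the carbon C1 bears both a methyl group and a nitro group, and C4 is a bare methylene end. N6-C4 forms and N9-C1 forms, so a five-membered ring closes, giving `C=CN1C[C@](C)([N+](=O)[O-])N=N1`.

How high would you place the climb from the drawings alone? The forecaster reasoned that the nitro group should speed up the addition compared with a plain alkene. It thought that the fully substituted carbon being made at C1 would weaken the transition state. The forecaster judged that the vinyl group would temper N6 slightly. For the energy of the step, the forecaster argued that trading two pi bonds for two sigma bonds should release energy, but that the ring would be stabilised only a little.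

Now we need a convention: the level is ωB97M-V/def2-TZVP//B3LYP-D3(BJ)/def2-SVP in the gas phase and the energies are given in electronic energy, unless something else is named; a barrier is counted from the separated molecules. With that fixed, the saddle point stands at a barrier of 18.0 kcal/mol in electronic energy above the separated molecules at ωB97M-V/def2-TZVP//B3LYP-D3(BJ)/def2-SVP in the gas phase. On the height, the blind forecast of 24.0 kcal/mol for the barrier in electronic energy above the separated molecules at ωB97M-V/def2-TZVP//B3LYP-D3(BJ)/def2-SVP in the gas phase came out 6.0 kcal/mol too high. The blind forecast of -25.0 kcal/mol for the reaction energy in electronic energy between the separate, relaxed molecules of the two sides at ωB97M-V/def2-TZVP//B3LYP-D3(BJ)/def2-SVP in the gas phase came out 7.0 kcal/mol too high.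

What does the same saddle point look like in other kinds of energy? With vibrations at their lowest level included you get a barrier of 19.0 kcal/mol in electronic energy with zero-point energy above the separated molecules at ωB97M-V/def2-TZVP//B3LYP-D3(BJ)/def2-SVP in the gas phase. As for enthalpy, going from electronic energy to enthalpy at B3LYP-D3(BJ)/def2-SVP in the gas phase moves the barrier, counted from the separated molecules, by 0.5 kcal/mol, which counts as about the same. Free energy is the next stop: the calculation finds a barrier of 31.5 kcal/mol in free energy (harmonic, 1 atm) above the separated molecules at ωB97M-V/def2-TZVP//B3LYP-D3(BJ)/def2-SVP in the gas phase.

What is the treatment of low modes after Grimme? Each vibration's entropy is placed between that of a harmonic oscillator and that of a free rotor, the softer the vibration the closer to the rotor, while zero-point energy and enthalpy stay harmonic. Treated this way you read a barrier of 32.0 kcal/mol in free energy (low modes after Grimme, 1 atm) above the separated molecules at ωB97M-V/def2-TZVP//B3LYP-D3(BJ)/def2-SVP in the gas phase. Change the standard state as well and you arrive at a barrier of 30.1 kcal/mol in free energy (low modes after Grimme, 1 M) above the separated molecules at ωB97M-V/def2-TZVP//B3LYP-D3(BJ)/def2-SVP in the gas phase.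

And from where do you count? The two partners can form a complex, and from that starting point the computed value is a barrier of 22.3 kcal/mol in electronic energy above the complex of the two partners at ωB97M-V/def2-TZVP//B3LYP-D3(BJ)/def2-SVP in the gas phase.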